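`C[c:6]1[n:4][n:9][n:8](-c2cccc(OC(F)(F)F)c2)[n:5]1`

A methyl group sits on C6 and a phenyl ring on N8 in the reaction as drawn: `C[c:6]1[n:4][n:9][n:8](-c2cccc(OC(F)(F)F)c2)[n:5]1>>C[C:6]#[N+:5][N-:8]c1cccc(OC(F)(F)F)c1.[N:4]#[N:9]`. The step drawn here, read from left to right, is a loss of dinitrogen from a 2,5-disubstituted tetrazole to a nitrile imine. The starting molecule, `C[c:6]1[n:4][n:9][n:8](-c2cccc(OC(F)(F)F)c2)[n:5]1`, has a central ring of five atoms, running C6, N4, N9, N8, N5 and back to C6. C6 is the one carbon in that ring, and the other four ring atoms are nitrogens. N4, N9 and N5 carry no group at all. N5 lies between C6 and N8, so the methyl group and the phenyl ring sit on the two ring neighbours of the same nitrogen. The phenyl ring carries a trifluoromethoxy group in the meta position relative to its link to N8, and the oxygen of that group is the atom joined to the phenyl ring. Two ring bonds break, C6-N4 and N8-N9, and the step takes one molecule to two. N4 and N9 leave the ring still bonded to each other, as `[N:4]#[N:9]`, where N9-N4 is drawn as a triple bond. The remaining three ring atoms stay joined as an open chain, running from C6 through N5 to N8, in `C[C:6]#[N+:5][N-:8]c1cccc(OC(F)(F)F)c1`. New in this chain are the triple bond C6-N5, a formal positive charge on N5 and a formal negative charge on N8. C6 now bears the methyl group and N5, and N8 bears the phenyl ring and N5. Both barriers are electronic energies in the gas phase, counted from the minimum at the reactant end of the path, on geometries from B3LYP-D3(BJ)/def2-SVP. At M06-2X/def2-TZVP this step's barrier is 44.1 kcal/mol, at ωB97M-V/def2-TZVP 45.5 kcal/mol: a move by +1.4 kcal/mol. For that change the class's median is +1.3 kcal/mol over 55 steps computed alike; eight of ten lie between +1.0 kcal/mol and +1.5 kcal/mol; this step lies inside that span. Add the class's median to a barrier at M06-2X/def2-TZVP: in eight of ten or more of these steps the sum lay within 0.3 kcal/mol of the barrier at ωB97M-V/def2-TZVP; on a next step of the class allow for as much. This step's own sum, 45.4 kcal/mol, misses its barrier at ωB97M-V/def2-TZVP by 0.1 kcal/mol: within the allowance; taken as it is, the barrier at M06-2X/def2-TZVP misses that at ωB97M-V/def2-TZVP by 1.4 kcal/mol; this step is one of the 55 steps counted.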